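`C[CH:6]=[N+:9]=[N-:1].C1COC([C:2]#[N:7])O1`

You asked: when the group on C2 of the nitrile is changed, what happens to the barrier of its ring closure with the diazo compound, and what changes along with it?

Let us begin at that one position. The group on C2 is what varies, and four groups are tried there: 1,3-dioxolan-2-yl, trifluoromethyl, methoxymethyl and propyl. Drawn out, the four nitriles are `N#CC1OCCO1`, `N#CC(F)(F)F`, `COCC#N` and `CCCC#N`. Every one of them meets the same partner, `CC=[N+]=[N-]`, a diazo compound with a methyl group on its carbon end.

Now take one member and read it through before we touch any number. With the 1,3-dioxolan-2-yl group, the reaction is drawn as `C[CH:6]=[N+:9]=[N-:1].C1COC([C:2]#[N:7])O1>>C[C@@H:6]1[N:9]=[N:1][N:7]=[C:2]1C1OCCO1`. The same labels serve all four members, and the same bonds change in each of them. Look at the diazo partner: C6 is its carbon, N9 its middle nitrogen, with the formal plus charge, and N1 its end nitrogen, with the formal minus charge. Look at the nitrile: C2 is its carbon and N7 its nitrogen. Two bonds form, C6-C2 and N1-N7. Nothing breaks outright. C6-N9 drops to a single bond, and C2-N7 goes from a triple bond to a double bond. The reacting atoms C6, N9, N1, N7 and C2 form a ring of five atoms at the transition state in every member, and the product as drawn carries no formal charges.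

Where does the varied group sit relative to all this? It stands on C2, one of the two carbons of the new bond C6-C2, and it stays outside the new ring. N7 is the next atom along from C2, and the other new bond, N1-N7, starts there. In all four members the group is attached to C2 through a carbon atom.

The difference lies in what that attached carbon carries. In the 1,3-dioxolan-2-yl group it holds two oxygen atoms, both in a ring of five atoms of its own, and one hydrogen. In the trifluoromethyl group it holds three fluorine atoms. In the methoxymethyl group it holds one oxygen atom and two hydrogens. In the propyl group it holds another carbon and two hydrogens. Sorted as drawn, then, two groups place oxygen on that carbon, one places fluorine, and one places neither.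

Those are the structures. The open questions are these: how high is the barrier for each member, and which other quantity changes from member to member along with it? We will take one quantity at a time.

One note on the energies before we start. What follows is electronic energy at ωB97M-V/def2-TZVP on geometries from B3LYP-D3(BJ)/def2-SVP in the gas phase wherever nothing else is named, with each barrier counted from the separated molecules.

Now the height of the climb. The calculation places the four members in rising order of the barrier in electronic energy above the separated molecules at ωB97M-V/def2-TZVP//B3LYP-D3(BJ)/def2-SVP in the gas phase: the trifluoromethyl member, 8.2 kcal/mol; the 1,3-dioxolan-2-yl member, 14.5 kcal/mol, and the methoxymethyl member, 15.4 kcal/mol, about the same; the propyl member, 20.8 kcal/mol. Across the series that comes to a range of 12.6 kcal/mol between the lowest and the highest value of the barrier in electronic energy above the separated molecules at ωB97M-V/def2-TZVP//B3LYP-D3(BJ)/def2-SVP in the gas phase in the series.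

Which quantity shall we ask about next? Start with the energy of the whole step, from the two separate molecules to the ring. In the calculation the four come out in rising order of the reaction energy in electronic energy between the separate, relaxed molecules of the two sides at ωB97M-V/def2-TZVP//B3LYP-D3(BJ)/def2-SVP in the gas phase: the trifluoromethyl member, -25.6 kcal/mol; the 1,3-dioxolan-2-yl member, -20.2 kcal/mol, and the methoxymethyl member, -19.6 kcal/mol, about the same; the propyl member, -16.3 kcal/mol. Does the reaction energy go along with the barrier here? Among the four members, in every pair that differs in both, the lower barrier in electronic energy above the separated molecules at ωB97M-V/def2-TZVP//B3LYP-D3(BJ)/def2-SVP in the gas phase goes with the lower reaction energy between the separate, relaxed molecules of the two sides.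

Now look at the transition states themselves. A note on the terms we use there: the charges are IAO charges and the bond orders are of Wiberg's kind, in the IAO basis, at B3LYP-D3(BJ)/def2-SVP. Where on the path does each saddle point lie? Across the series, the transition state is early in all four members.

Then measure the two new bonds, C6-C2 and N1-N7, in each optimised structure. The calculation has lengths of 2.01 Å for C6-C2 and 2.39 Å for N1-N7 at the transition state of the 1,3-dioxolan-2-yl member and lengths of 2.04 Å for C6-C2 and 2.42 Å for N1-N7 at the transition state of the trifluoromethyl member. Beside them stand lengths of 2.01 Å for C6-C2 and 2.37 Å for N1-N7 at the transition state of the methoxymethyl member and lengths of 2.02 Å for C6-C2 and 2.33 Å for N1-N7 at the transition state of the propyl member. Does the N1-N7 distance go along with the barrier? Among the four members, in every pair that differs in both, the lower barrier in electronic energy above the separated molecules at ωB97M-V/def2-TZVP//B3LYP-D3(BJ)/def2-SVP in the gas phase goes with the longer N1-N7 distance at the transition state; in one further pair the barrier differs though that distance does not.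

Turn now to the atom that bears the group, C2, and read its charge in each member. The optimised structures show C2 with a charge of 0.03 e at the transition state of the 1,3-dioxolan-2-yl member and C2 with a charge of 0.01 e at the transition state of the trifluoromethyl member. With them come C2 with a charge of 0.05 e at the transition state of the methoxymethyl member and C2 with a charge of 0.08 e at the transition state of the propyl member. Does the charge on C2 go along with the barrier? Among the four members, in every pair that differs in both, the lower barrier in electronic energy above the separated molecules at ωB97M-V/def2-TZVP//B3LYP-D3(BJ)/def2-SVP in the gas phase goes with the less positive charge on C2 at the transition state; in one further pair the barrier differs though that charge does not.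

The other atom of the nitrile group, N7, comes out in rising order of the charge on N7 at the transition state: the methoxymethyl member, -0.32 e, and the propyl member, -0.32 e, and the 1,3-dioxolan-2-yl member, -0.31 e, about the same; the trifluoromethyl member, -0.27 e.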